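`C=C[C:1]#[N+:6][O-:7].O=C1CCC[CH:3]=[C:8]1F`

Let me start with the bonds. C1-C3 forms. O7-C8 forms. Those are the two new bonds, and nothing is broken outright. Around them, C1-N6 drops to a double bond as drawn, and C3-C8 drops to a single bond.

Now the two molecules. One is `C=C[C:1]#[N+:6][O-:7]`. C1 carries a vinyl group and is triply bonded to N6. N6 bears a formal positive charge, O7 a formal negative one. The other is `O=C1CCC[CH:3]=[C:8]1F`, a six-membered ring holding a ketone. C8 sits next to the carbonyl carbon and carries the fluorine. C3 is the other alkene carbon and carries a hydrogen.

I join the ends. C1 goes to C3, O7 goes to C8. The product is `C=C[C:1]1=[N:6][O:7][C@@:8]2(F)C(=O)CCC[C@@H:3]12`. The fluorine stays on C8, which now also holds O7. The vinyl group stays on C1. The new ring shares the C3-C8 bond with the old carbocycle, so the product is bicyclic.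

At the saddle point the reacting atoms C1, N6, O7, C8 and C3 form a ring of five atoms. I commit to that shape and move on.

Here I need an energy, and a convention for it: what follows is electronic energy at B3LYP-D3(BJ)/def2-SVP in the gas phase wherever nothing else is named, with each barrier counted from the separated molecules. The saddle point and the minima on both sides were optimised at that level. Every other level is a single point on those structures.

How high is the barrier at the geometry's own level? The optimised structures yield a barrier of 8.7 kcal/mol in electronic energy above the separated molecules at B3LYP-D3(BJ)/def2-SVP in the gas phase. And where does the product lie? The calculation finds a reaction energy of -43.4 kcal/mol in electronic energy between the separate, relaxed molecules of the two sides at B3LYP-D3(BJ)/def2-SVP in the gas phase.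

What does a different level make of the same saddle point? How far does the number move? I take the levels one by one.

I begin with the other basis set under the same functional name. That single point has a barrier of 7.5 kcal/mol in electronic energy above the separated molecules at B3LYP-D3(BJ)/6-31G(d)//B3LYP-D3(BJ)/def2-SVP in the gas phase. As for the shift, going from B3LYP-D3(BJ)/def2-SVP to B3LYP-D3(BJ)/6-31G(d)//B3LYP-D3(BJ)/def2-SVP, in electronic energy in the gas phase, lowers the barrier, counted from the separated molecules, by 1.2 kcal/mol. For the product side it has a reaction energy of -46.7 kcal/mol in electronic energy between the separate, relaxed molecules of the two sides at B3LYP-D3(BJ)/6-31G(d)//B3LYP-D3(BJ)/def2-SVP in the gas phase.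

Next I keep the basis set of the geometry and change the functional. Here comes a barrier of 9.1 kcal/mol in electronic energy above the separated molecules at PBE0-D3(BJ)/def2-SVP//B3LYP-D3(BJ)/def2-SVP in the gas phase. Against the home level, going from B3LYP-D3(BJ)/def2-SVP to PBE0-D3(BJ)/def2-SVP//B3LYP-D3(BJ)/def2-SVP, in electronic energy in the gas phase, moves the barrier, counted from the separated molecules, by 0.4 kcal/mol, which counts as about the same. The product side comes out as a reaction energy of -49.6 kcal/mol in electronic energy between the separate, relaxed molecules of the two sides at PBE0-D3(BJ)/def2-SVP//B3LYP-D3(BJ)/def2-SVP in the gas phase.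

The remaining level differs in both respects. It puts the product side at a reaction energy of -52.0 kcal/mol in electronic energy between the separate, relaxed molecules of the two sides at ωB97M-V/def2-TZVP//B3LYP-D3(BJ)/def2-SVP in the gas phase. For the saddle point I get a barrier of 13.9 kcal/mol in electronic energy above the separated molecules at ωB97M-V/def2-TZVP//B3LYP-D3(BJ)/def2-SVP in the gas phase. Set against the geometry's own level, going from B3LYP-D3(BJ)/def2-SVP to ωB97M-V/def2-TZVP//B3LYP-D3(BJ)/def2-SVP, in electronic energy in the gas phase, raises the barrier, counted from the separated molecules, by 5.3 kcal/mol.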